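In `[CH:1]#[N+:6][O-:2].CC(C)(C)[C:8](c1ncco1)=[S:5]>>CC(C)(C)[C@:8]1(c2ncco2)[O:2][N:6]=[CH:1][S:5]1`, the bonds that have to be made are C1-S5 and O2-C8. As drawn, from left to right, this step is a 1,3-dipolar cycloaddition of a nitrile oxide to a thiocarbonyl group.

The nitrile oxide `[CH:1]#[N+:6][O-:2]` carries one hydrogen on C1, which is triply bonded to N6; N6 holds the formal positive charge and is bonded to O2, which holds the formal negative charge. The thiocarbonyl partner `CC(C)(C)[C:8](=[S:5])c1ncco1` has C8 doubly bonded to S5. C8 also carries a tert-butyl group and an oxazole ring, a ring of five atoms attached through the carbon between its nitrogen and oxygen. No bond is lost outright on the product side: C1-N6 drops to a double bond and S5-C8 drops to a single bond. The product `CC(C)(C)[C@:8]1(c2ncco2)[O:2][N:6]=[CH:1][S:5]1` is built on a new ring of five atoms, running C8, O2, N6, C1, S5, which holds one oxygen, one nitrogen, one sulfur and two carbons. No atom of the drawn product bears a formal charge. In that ring, C1 is bonded to one hydrogen, and N6 is doubly bonded to C1. C8 has four different substituents, namely O2, S5, the tert-butyl group and the oxazole ring, and it is drawn as a stereocentre of one configuration.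

A reaction energy is the difference between the separate, relaxed molecules of the two sides; the comparison is of electronic energies in the gas phase; both levels are run on one set of geometries, from B3LYP-D3(BJ)/def2-SVP. This step's reaction energy reads -30.9 kcal/mol at B3LYP/def2-SVP and -37.7 kcal/mol at B3LYP-D3(BJ)/def2-SVP: a shift of -6.8 kcal/mol. Among the 71 steps counted for this class, the median shift is -6.8 kcal/mol and eight of ten fall between -7.9 kcal/mol and -5.3 kcal/mol; among those counted, this step lies inside that span. As to a further step of the class, its reaction energy at B3LYP/def2-SVP less 6.8 kcal/mol stands for the one at B3LYP-D3(BJ)/def2-SVP, give or take 1.5 kcal/mol, that span's farthest reach from its median; the margin is on the shift between the two levels alone, not on how accurate either level is. Worked on this step, -30.9 kcal/mol less 6.8 kcal/mol makes -37.7 kcal/mol: the value at B3LYP-D3(BJ)/def2-SVP, to the tenth. With the geometries unchanged, a better level, ωB97M-V/def2-TZVP, gives this step a reaction energy of -45.6 kcal/mol.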